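`O=[C:9]1[CH:3]=[C:7](c2ccccc2)[C@@H:8]1C(F)(F)F>>O=[C:9]=[CH:3]/[C:7](c1ccccc1)=[CH:8]\C(F)(F)F` is the trifluoromethyl member, and `O=[C:9]1[CH:3]=[C:7](c2ccccc2)[C@H:8]1C1CC1>>O=[C:9]=[CH:3]/[C:7](c1ccccc1)=[CH:8]\C1CC1` is the cyclopropyl member.

Each of the two reactions drawn here, read from left to right, is an electrocyclic ring opening of a cyclobutenone to a vinylketene.

One group separates the two structures: the substituent on C8 is a trifluoromethyl group in the trifluoromethyl member and a cyclopropyl ring in the cyclopropyl member. The rest of the drawing is common to both. Each reactant holds a four-membered ring made of C9, C3, C7 and C8. C9 is the carbonyl carbon. C3 carries one hydrogen and is joined to C7 by the ring double bond. C7 bears a phenyl group, and C8 is a stereocentre with one hydrogen and the varied group. In both reactions C9-C8 breaks, and the ring opens. The other ring bonds change as drawn: C9-C3 rises to a double bond, C7-C8 rises to a double bond, and C3-C7 drops to a single bond. The varied group stands directly on a reacting atom: C8 is one end of the breaking bond, and the group stays attached to C8 from reactant to product. Each product is an open-chain vinylketene. Its ketene unit consists of the oxygen, C9 and C3. C3 is bonded to C7, which carries the phenyl group and a double bond to C8, and C8 holds the hydrogen and the varied group.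

The kind of energy and the medium stay the same throughout: electronic energy, in the gas phase; the energies at both levels rest on the geometries optimised at B3LYP-D3(BJ)/def2-SVP; either member's barrier starts from the reactant at its lowest located minimum; two barriers that lie 1.0 kcal/mol or less apart count as too close to call.

At B3LYP/def2-SVP the calculation gives 25.9 kcal/mol for the trifluoromethyl member and 28.3 kcal/mol for the cyclopropyl member, a gap of 2.4 kcal/mol with the trifluoromethyl member as the lower.

At B3LYP-D3(BJ)/def2-SVP one finds a barrier of 25.3 kcal/mol for the trifluoromethyl member and of 28.2 kcal/mol for the cyclopropyl member; the trifluoromethyl member's is the lower by 2.9 kcal/mol.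

The change from B3LYP/def2-SVP to B3LYP-D3(BJ)/def2-SVP moves the trifluoromethyl member's barrier by -0.6 kcal/mol and the cyclopropyl member's by -0.1 kcal/mol: the gap (the cyclopropyl member's barrier less the trifluoromethyl member's) goes from +2.4 kcal/mol to +2.9 kcal/mol and so moves by 0.5 kcal/mol.

For the 350 pairs counted in this class, which 307 reactions make up, the sizes of the moves have these medians: 0.6 kcal/mol for a barrier, 0.3 kcal/mol for a gap; for eight of ten gaps the move is 0.7 kcal/mol or less; counted over the 221 pairs whose gap is called at B3LYP/def2-SVP: the same order at B3LYP-D3(BJ)/def2-SVP in 211, the other order in none, too close to call in 10; the count holds this pair too.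

When a further pair of the class is taken up, the gap at B3LYP/def2-SVP stands for the gap at B3LYP-D3(BJ)/def2-SVP, give or take 0.7 kcal/mol in eight cases of ten; a barrier by itself moves by 0.6 kcal/mol in the median, at least twice as far as a gap (0.3 kcal/mol); how true either level is lies outside these numbers.

Worked on this pair: a move of 0.5 kcal/mol, within the 0.7 kcal/mol that eight of ten keep; the pair's order holds: the trifluoromethyl member has the lower barrier at B3LYP/def2-SVP and at B3LYP-D3(BJ)/def2-SVP.

How often such an estimate holds was counted on some computed cases of the class; for further cases it may hold less often.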